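`[CH2:4]=[NH+:8][CH2-:6].C/[CH:5]=[CH:2]/C1CCC1`

Two bonds have to be made, C4-C5 and C6-C2, in the reaction `[CH2:4]=[NH+:8][CH2-:6].C/[CH:5]=[CH:2]/C1CCC1>>C[C@@H:5]1[CH2:4][NH:8][CH2:6][C@H:2]1C1CCC1`. The drawing shows no bond breaking outright. C5-C2 drops to a single bond. C4-N8 drops to a single bond. As drawn, from left to right, this step is a 1,3-dipolar cycloaddition of an azomethine ylide to an alkene.

Read the partners atom by atom. In the dipole, C4 is a methylene end double-bonded to N8, which carries a hydrogen and the formal positive charge, and C6 is a methylene end with the formal negative charge. In the alkene, C5 carries a methyl group and C2 carries a four-membered carbon ring, and these two groups stand trans across C5-C2.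

The dipole brings three atoms to the new ring, C4, N8 and C6, and the alkene brings two, C5 and C2. On the product side, C4 is bonded to C5 and C6 to C2, so a ring of five atoms closes. N8 ends as a ring nitrogen with its hydrogen, and both formal charges are gone from the drawing. C4 and C6 stay methylene groups. C5 and C2 become ring carbons with one hydrogen each. The methyl group stays on C5 and the four-membered ring on C2. The path followed here is the endo one, with the methyl group as the reference.

Two conventions come next. In what comes, the level is B3LYP-D3(BJ)/def2-SVP in the gas phase, the energies are given in electronic energy and a barrier is counted from the complex of the two partners, unless something else is named. Bond orders are Wiberg bond orders in the IAO basis and charges are IAO charges.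

Where does the transition state lie? The transition state comes at 36% of the stretch of the path in which the bonds change. C4, C5, C6 and C2 are the atoms to watch: 36% of the way along the stretch of the path in which the bonds change, the electronic energy at B3LYP-D3(BJ)/def2-SVP in the gas phase lies 4.4 kcal/mol above the complex of the two partners; C4-C5 measures 2.45 Å (bond order 0.25), C6-C2 measures 2.52 Å (0.24).

How high is the saddle point for this pair of partners? The climb comes out as a barrier of 4.4 kcal/mol at B3LYP-D3(BJ)/def2-SVP in the gas phase, in electronic energy, above the complex of the two partners. Beside it stands a barrier of 5.9 kcal/mol at ωB97M-V/def2-TZVP//B3LYP-D3(BJ)/def2-SVP in the gas phase, in electronic energy, above the complex of the two partners.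

How much of the change in bond order is done at this saddle point for the two forming bonds, C4-C5 and C6-C2? The two forming bonds have made 24% of their change in bond order at the transition state, on average: by that measure (under 40% early, over 60% late) it is early; where it lies on the way, in per cent of the stretch, is another measure. Along the path the bonds change in one stage.

What do C4-C5 and C6-C2 measure as the stretch runs out, and where does the energy stand there? 98% of the way along the stretch of the path in which the bonds change, the electronic energy at B3LYP-D3(BJ)/def2-SVP in the gas phase lies 45.8 kcal/mol below the complex of the two partners; C4-C5 measures 1.66 Å (bond order 0.94), C6-C2 measures 1.78 Å (0.90). From the point at 98% of that stretch the energy has 13.7 kcal/mol yet to fall to the minimum at the product end of the path. The step has a reaction energy of -59.5 kcal/mol at B3LYP-D3(BJ)/def2-SVP in the gas phase, in electronic energy, between the minima at the two ends of the path.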